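`C/[C:9](c1cccc([N+](=O)[O-])c1)=[S+:1]\[O-:6].FC(F)(F)[C:8]#[CH:3]>>C[C@:9]1(c2cccc([N+](=O)[O-])c2)[S:1][O:6][C:8](C(F)(F)F)=[CH:3]1`

`C/[C:9](C1CCCC1)=[S+:1]\[O-:6].FC(F)(F)[C:8]#[CH:3]>>C[C@:9]1(C2CCCC2)[S:1][O:6][C:8](C(F)(F)F)=[CH:3]1`

Each of the two reactions drawn here, read from left to right, is a 1,3-dipolar cycloaddition of a sulfine (a thiocarbonyl oxide) to an alkyne.

Same in both: the alkyne and the three-atom unit of the sulfine, C9, S1 and O6. C9 is double-bonded to S1, which carries a formal plus charge, and O6, bound to S1, carries a formal minus charge. C9 also holds a methyl group. The alkyne is terminal: C3 carries the hydrogen, C8 carries the trifluoromethyl group, and a triple bond joins them.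

In the 3-nitrophenyl member and in the cyclopentyl member, two bonds form: C9-C3 and O6-C8. C9-S1 drops to a single bond, and C3-C8 drops to a double bond. No bond is drawn as breaking.

The one group that changes is the second carbon substituent on C9, and it sits directly on an atom that gains a bond. In the 3-nitrophenyl member, that substituent is a benzene ring joined to C9 through one ring carbon, with the nitro group meta to that carbon. In the cyclopentyl member, it is a saturated ring of five carbons, also joined through one ring carbon.

Each product is a five-membered ring running C9, S1, O6, C8, C3 and back to C9. C9 now has four single bonds, to the methyl group, the varied group, S1 and C3, and is a stereocentre. The formal charges on S1 and O6 are gone.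

The energies at both levels rest on the geometries optimised at B3LYP-D3(BJ)/def2-SVP; gaps of 1.0 kcal/mol or less are left uncalled; the zero of both barriers is the separated molecules; the barriers are given in electronic energy, in the gas phase.

The 3-nitrophenyl member's barrier stands at 20.5 kcal/mol and the cyclopentyl member's at 21.9 kcal/mol at M06-2X/def2-TZVP: the 3-nitrophenyl member has the lower barrier, by 1.4 kcal/mol.

The 3-nitrophenyl member comes to a barrier of 19.6 kcal/mol at ωB97M-V/def2-TZVP, the cyclopentyl member to one of 21.2 kcal/mol, a gap of 1.6 kcal/mol with the 3-nitrophenyl member as the lower.

Going from M06-2X/def2-TZVP to ωB97M-V/def2-TZVP, the barrier of the 3-nitrophenyl member moves by -0.9 kcal/mol, that of the cyclopentyl member by -0.7 kcal/mol; taken as the cyclopentyl member's barrier less the 3-nitrophenyl member's, the gap is +1.4 kcal/mol at M06-2X/def2-TZVP and +1.6 kcal/mol at ωB97M-V/def2-TZVP, a move of 0.2 kcal/mol.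

Over 566 counted pairs, made of 461 reactions of this class, barriers move by 0.6 kcal/mol in the median, gaps by 0.2 kcal/mol, each taken without its sign; in eight of ten pairs the gap moves by 0.5 kcal/mol at most; among the 259 pairs with a called gap at M06-2X/def2-TZVP the order is the same at ωB97M-V/def2-TZVP for 251, the other way round for none and too close to call for 8; this pair is one of those counted.

Turning to a further pair of the class, the gap at ωB97M-V/def2-TZVP is usually found within 0.5 kcal/mol of the gap at M06-2X/def2-TZVP; the barriers themselves move at least twice as far: 0.6 kcal/mol in the median against 0.2 kcal/mol; what is counted is what the change of level does to a pair's gap, not the error of either level.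

This pair's own move of the gap, 0.2 kcal/mol, lies within the 0.5 kcal/mol that covers eight cases of ten; and the order stands: the lower barrier is the 3-nitrophenyl member's at M06-2X/def2-TZVP and at ωB97M-V/def2-TZVP.

How often such an estimate holds was counted on some computed cases of the class; for further cases it may hold less often.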